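The reaction as drawn is `CC(=O)[C:8]([CH:2]=[CH2:7])=[CH2:3].FC(F)[CH:9]=[O:5]>>CC(=O)[C:8]1=[CH:2][CH2:7][C@@H:9](C(F)F)[O:5][CH2:3]1`. An acetyl group sits on C8, which is bonded to the methylene end C3 and to C2, and C2 leads on to the other end, C7. A difluoromethyl group sits on C9, the aldehyde carbon, whose oxygen is O5. Two bonds form, C7-C9 and C3-O5, and they close a ring of six atoms. C2-C8 rises to a double bond, while C7-C2, C8-C3 and C9-O5 each drop to a single bond.

The step drawn here, read from left to right, is a hetero-Diels-Alder reaction of a diene with a heterodienophile.

What should these groups do to the barrier and to the energy of the step? The forecaster reasoned that the acetyl group would withdraw electron density from the diene. It thought this unhelpful towards a carbonyl partner. It reasoned that the difluoromethyl group would make C9 strongly electrophilic. The forecaster judged that the two effects would partly cancel. It expected a barrier somewhat above that of a simple diene with an activated aldehyde. The forecaster reasoned that two pi bonds would be traded for two sigma bonds. It expected a clearly downhill step, but it thought the strong carbonyl pi bond would make the step less downhill than an all-carbon case. Retained conjugation of the acetyl group with the ring double bond should help slightly.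

How high is the saddle point? For all that comes next, unless the sentence names something else, read every energy as electronic energy at ωB97M-V/def2-TZVP on geometries from B3LYP-D3(BJ)/def2-SVP in the gas phase and every barrier as measured from the separated molecules. The calculation gives a barrier of 14.7 kcal/mol above the separated molecules, in electronic energy at ωB97M-V/def2-TZVP//B3LYP-D3(BJ)/def2-SVP in the gas phase. The blind forecast of 22.0 kcal/mol for the barrier in electronic energy above the separated molecules at ωB97M-V/def2-TZVP//B3LYP-D3(BJ)/def2-SVP in the gas phase was 7.3 kcal/mol too high.

What happens to that figure from one kind of energy to the next? The first correction brings a barrier of 16.6 kcal/mol above the separated molecules, in electronic energy with zero-point energy at ωB97M-V/def2-TZVP//B3LYP-D3(BJ)/def2-SVP in the gas phase. The next correction adds the thermal energy of vibration, rotation and translation at the chosen temperature on top of the zero-point energy. Its result here is a barrier of 15.7 kcal/mol above the separated molecules, in enthalpy at ωB97M-V/def2-TZVP//B3LYP-D3(BJ)/def2-SVP in the gas phase. Next comes a barrier of 30.2 kcal/mol above the separated molecules, in free energy (harmonic, 1 atm) at ωB97M-V/def2-TZVP//B3LYP-D3(BJ)/def2-SVP in the gas phase. The treatment of low modes enters with a barrier of 30.7 kcal/mol above the separated molecules, in free energy (low modes after Grimme, 1 atm) at ωB97M-V/def2-TZVP//B3LYP-D3(BJ)/def2-SVP in the gas phase. The standard state is the remaining variable, with a barrier of 28.3 kcal/mol above the separated molecules, in free energy (harmonic, 1 M) at ωB97M-V/def2-TZVP//B3LYP-D3(BJ)/def2-SVP in the gas phase. Its counterpart for the low modes is a barrier of 28.8 kcal/mol above the separated molecules, in free energy (low modes after Grimme, 1 M) at ωB97M-V/def2-TZVP//B3LYP-D3(BJ)/def2-SVP in the gas phase.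

From where is the barrier counted? Every figure so far starts from the separated molecules. The second starting point yields a barrier of 21.9 kcal/mol above the complex of the two partners, in electronic energy at ωB97M-V/def2-TZVP//B3LYP-D3(BJ)/def2-SVP in the gas phase. On the same footing the low-mode treatment yields a barrier of 25.3 kcal/mol above the complex of the two partners, in free energy (low modes after Grimme, 1 atm) at ωB97M-V/def2-TZVP//B3LYP-D3(BJ)/def2-SVP in the gas phase.

How far apart do the two starting points lie? Counted from the complex of the two partners the barrier in electronic energy at B3LYP-D3(BJ)/def2-SVP in the gas phase is 9.1 kcal/mol higher than counted from the separated molecules. Keep basis-set superposition in mind: with a double-zeta basis, partners that sit close use each other's basis functions, so the complex and the saddle point both come out a few kcal/mol too low relative to the separated molecules.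

Where does the step lead? The separate molecules show a reaction energy that comes to -39.0 kcal/mol between the separate, relaxed molecules of the two sides, in electronic energy at ωB97M-V/def2-TZVP//B3LYP-D3(BJ)/def2-SVP in the gas phase. The blind forecast of -20.0 kcal/mol for the reaction energy in electronic energy between the separate, relaxed molecules of the two sides at ωB97M-V/def2-TZVP//B3LYP-D3(BJ)/def2-SVP in the gas phase was 19.0 kcal/mol too high. The path itself shows a reaction energy that comes to -24.7 kcal/mol between the minima at the two ends of the path, in electronic energy at ωB97M-V/def2-TZVP//B3LYP-D3(BJ)/def2-SVP in the gas phase.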